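In the ketene `C[C:2](Cl)=[C:4]=O`, the end carbon C2 carries a methyl group and a chlorine atom and has no hydrogen. C2 is doubly bonded to the central carbon C4, which has no substituent of its own; its second double bond goes to the ketene's oxygen. In the aldehyde `CC(C)[CH:7]=[O:8]`, the carbonyl carbon C7 carries one hydrogen and an isopropyl group, and its double bond goes to the carbonyl oxygen O8. The isopropyl group is joined to C7 through its central carbon, which holds one hydrogen and two methyl groups. The reaction joins the two molecules at two places. Two bonds form: C2-C7 between the ketene's end carbon and the aldehyde's carbonyl carbon, and C4-O8 between the ketene's central carbon and the aldehyde's oxygen. In the same step, C2-C4 drops to a single bond and C7-O8 drops to a single bond. No bond breaks as drawn, no hydrogen moves between the molecules, and the product contains every atom of both reactants. The product `CC(C)[C@H:7]1[C@@:2](C)(Cl)[C:4](=O)[O:8]1` is a beta-lactone, with a four-membered ring of three carbons and one oxygen. Read round the ring, the atoms stand in the order C2, C4, O8, C7. C4 is now the lactone's carbonyl carbon: the ketene's oxygen stays on it, outside the ring, and O8 is the ring oxygen. C2 keeps its methyl group and its chlorine atom, and stands in the ring as a carbon without hydrogen, next to the carbonyl carbon. C7 keeps its hydrogen and its isopropyl group, and stands next to the ring oxygen. C2 and C7 each carry four different substituents, and the product is drawn with a defined configuration at both of these stereocentres. As drawn, this reaction is a [2+2] cycloaddition of a ketene with a carbonyl compound to a beta-lactone; a card of that class is counted over 32 such reactions that we have computed ourselves, each with a path that joins its two ends; all of them pair a disubstituted ketene with an aliphatic aldehyde, and vary in the second group, beside methyl, on the ketene's end carbon and in the group on the aldehyde's carbonyl carbon. Energies are electronic energies at ωB97M-V/def2-TZVP//B3LYP-D3(BJ)/def2-SVP in the gas phase; a barrier counts from the separated molecules. From 16.3 kcal/mol to 26.7 kcal/mol run the middle eight tenths of the card's barriers; the median of all is 22.8 kcal/mol. As an estimate for a member left out, the median of the others has a mean absolute error of 3.5 kcal/mol; for 25% of the members it lies within two kcal/mol. This reaction's own estimate, made without it, is 22.9 kcal/mol. The barrier from the calculation itself is 20.0 kcal/mol. Against the card's middle eight tenths this barrier lies inside the span. The estimate came out 2.9 kcal/mol too high, a miss smaller than the card's mean error of 3.5 kcal/mol. At the saddle point, for C2-C7 the card's middle eight tenths run from 2.13 Å to 2.56 Å, the card's estimate is 2.35 Å, the calculated length 2.28 Å; for C4-O8 the card's middle eight tenths run from 1.66 Å to 2.14 Å, the card's estimate is 1.84 Å, the calculated length 1.90 Å. Judged by how far the bond changes have come, the transition state is early.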